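`Cc1ccc([C:9]2=[C:4](C(F)(F)F)[CH2:8][C:1](=[O:6])[CH2:2]2)cc1`

A: The ring carbon C9 carries a para-tolyl group and its neighbour C4 carries a trifluoromethyl group, and these two carbons share the ring double bond. C1 bears the carbonyl oxygen O6 and sits between the two methylene carbons, C2 and C8. The step is drawn as `Cc1ccc([C:9]2=[C:4](C(F)(F)F)[CH2:8][C:1](=[O:6])[CH2:2]2)cc1>>Cc1ccc([C:9]([C:4](C(F)(F)F)=[CH2:8])=[CH2:2])cc1.[C-:1]#[O+:6]`.

B: What happens to that ring?

A: The step drawn here, read from left to right, is a cheletropic loss of carbon monoxide from a cyclic ketone to a diene.

B: Which bonds are involved?

A: C8-C1 and C2-C1 break, and C1 leaves with O6. On the right of the drawing C8-C4 rises to a double bond, C9-C2 rises to a double bond, and C4-C9 drops to a single bond.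

B: What would one expect from the structures alone?

A: The forecaster reasoned that the path would run in a single stage, with one transition state and no intermediate.

B: And the two breaking bonds?

A: The forecaster expected C2-C1 to lengthen first. It reasoned that density building at C2 would be relayed onto C4, where the trifluoromethyl group would stabilise it. It thought that stretching C8-C1 would push density onto C9, where the aryl group would offer less help.

B: And the position and height of the transition state?

A: The forecaster reasoned that two strong carbon-carbon bonds would have to be largely broken before the diene conjugation and the new carbon-oxygen triple bond paid the cost back. It concluded that the transition state should be late. It expected the aryl and trifluoromethyl groups to trim the barrier somewhat.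

B: Then let us walk the path.

A: Now the calculation. Barriers are counted from the minimum at the reactant end of the path; unless something else is named they are given in electronic energy, in the gas phase, at B3LYP-D3(BJ)/def2-SVP. The bond orders are of Wiberg's kind, in the IAO basis and the charges are IAO charges.

B: How long are C8-C1 and C2-C1 low on the climb?

A: 3% into the stretch of the path in which the bonds change, the electronic energy at B3LYP-D3(BJ)/def2-SVP in the gas phase stands at 19.7 kcal/mol above the minimum at the reactant end of the path; C8-C1 is 1.60 Å long (bond order 0.90), C2-C1 is 1.59 Å long (0.90).

B: Where does the transition state lie?

A: The transition state comes at 52% of the stretch of the path in which the bonds change. The blind forecast that the transition state would be late does not hold: judged by how far the bond changes have come, the transition state is central.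

B: How high is that point?

A: The climb comes out as a 55.8 kcal/mol barrier in electronic energy above the minimum at the reactant end of the path at B3LYP-D3(BJ)/def2-SVP in the gas phase. Beside it stands a 56.8 kcal/mol barrier in electronic energy above the minimum at the reactant end of the path at ωB97M-V/def2-TZVP//B3LYP-D3(BJ)/def2-SVP in the gas phase. On the height, the blind forecast of 49.0 kcal/mol for the barrier in electronic energy above the minimum at the reactant end of the path at B3LYP-D3(BJ)/def2-SVP in the gas phase lies 6.8 kcal/mol under the calculated value.

B: Do C2-C1 and C8-C1 change one after the other?

A: The blind forecast that C2-C1 would change before C8-C1 along the path does not hold: along the path C2-C1 and C8-C1 change together. At the transition state, C2-C1 and C8-C1 are about equally far along. The blind forecast that the path would run in one stage holds: the path has a single stage.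

B: Where do C8-C1 and C2-C1 stand on the far side of the transition state?

A: 75% into the stretch of the path in which the bonds change, the electronic energy at B3LYP-D3(BJ)/def2-SVP in the gas phase stands at 49.2 kcal/mol above the minimum at the reactant end of the path; C8-C1 is 2.38 Å long (bond order 0.15), C2-C1 is 2.39 Å long (0.15). At 75% of that stretch the path is not yet at its end: the energy there lies 18.5 kcal/mol above the minimum at the product end of the path. The calculation finds a reaction energy in electronic energy between the minima at the two ends of the path at B3LYP-D3(BJ)/def2-SVP in the gas phase that comes to 30.7 kcal/mol. With the geometries unchanged, a better level, ωB97M-V/def2-TZVP, gives this step a reaction energy of +25.0 kcal/mol.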